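`[N-:3]=[N+:9]=[O:8].C[C:6](C1OCCO1)=[CH2:7]`

C6 of the alkene carries a methyl group and a dioxolane ring, joined through the ring carbon that stands between its two oxygens, and C7 beside it is a plain methylene end. The other partner offers N3 and O8 as its two ends, with N9 between them. The step as drawn is `[N-:3]=[N+:9]=[O:8].C[C:6](C1OCCO1)=[CH2:7]>>C[C@@:6]1(C2OCCO2)[O:8][N:9]=[N:3][CH2:7]1`. The step drawn here, read from left to right, is a 1,3-dipolar cycloaddition of nitrous oxide to an alkene. The left side holds two molecules. `[N-:3]=[N+:9]=[O:8]` is nitrous oxide, drawn with double bonds at N3-N9 and O8-N9, a formal negative charge on N3 and a formal positive charge on N9. `[CH2:7]=[C:6](C)C1OCCO1` is the alkene, with its double bond at C6-C7. The right side holds one molecule, `C[C@:6]1(C2OCCO2)[CH2:7][N:3]=[N:9][O:8]1`, a ring of five atoms: one oxygen, two nitrogens and two carbons. Two new bonds stand on the product side. O8-C6 forms between the oxygen end of the chain and the carbon with the two substituents. N3-C7 forms between the nitrogen end and the methylene end. No atom pair comes apart: O8-N9 drops to a single bond, and C6-C7 drops to a single bond. The formal charges on N3 and N9 are gone. C6 is a stereocentre in the product, drawn with one configuration. By reaction energy is meant the difference between the separate, relaxed molecules of the two sides; both levels are run on one set of geometries, from B3LYP-D3(BJ)/def2-SVP; electronic energies in the gas phase are used throughout. The reaction energy of this step is -6.7 kcal/mol at B3LYP/def2-SVP, -11.7 kcal/mol at B3LYP-D3(BJ)/def2-SVP, a shift of -5.0 kcal/mol. Among the 284 steps counted for this class, the shift has its median at -5.0 kcal/mol; -6.1 kcal/mol to -4.0 kcal/mol holds eight of ten; this step is among those counted and lies inside that span. On a further step of the class, the reaction energy at B3LYP-D3(BJ)/def2-SVP is estimated as the one at B3LYP/def2-SVP less 5.0 kcal/mol, allowing 1.1 kcal/mol (how far that span reaches from its median); what the margin covers is the shift's spread among the counted steps, not the error of either level. On this step -6.7 kcal/mol less 5.0 kcal/mol gives -11.7 kcal/mol, which is the value computed at B3LYP-D3(BJ)/def2-SVP to the tenth; taken over unchanged, the value at B3LYP/def2-SVP would lie 5.0 kcal/mol from the one at B3LYP-D3(BJ)/def2-SVP.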